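A note to self, for when I come back to this one. Start at the reactant end of the path, before any bond has started to change. The step as drawn is `CCc1ccc[c:8]([O:1]/[C:9](C)=[N:7]/C)c1>>CCc1ccc[c:8]([N:7](C)[C:9](C)=[O:1])c1`. The step drawn here, read from left to right, is a Chapman rearrangement.

Take the left side first, `CCc1ccc[c:8]([O:1]/[C:9](C)=[N:7]/C)c1`. It is one neutral molecule, with no formal charge on any atom, built on a benzene ring that carries two substituents. Ring carbon C8 holds O1, and O1 is the one link between the ring and the rest of that side chain. O1 is joined to C9 by a single bond. C9 carries a methyl group and is double-bonded to N7, and N7 carries a methyl group of its own. So the reacting atoms make a chain, C8, O1, C9, N7, and N7 is three bonds away from C8.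

Next, what stands around them. Both ring neighbours of C8 are carbons bearing hydrogen. The second substituent, an ethyl group, is meta to C8: one ring carbon lies between them. It is on none of the reacting atoms. The two methyl groups, by contrast, stand directly on reacting atoms, one on C9 and one on N7.

Now the right side, `CCc1ccc[c:8]([N:7](C)[C:9](C)=[O:1])c1`. It has the same atoms in the same numbers, so this is an isomerisation of one molecule, with nothing added and nothing lost. C8 now holds N7. N7 has three single bonds, to C8, to C9 and to its methyl group. C9 keeps its methyl group and is double-bonded to O1, which gives an amide group on the ring.

Reading the differences off the two drawings: C8-N7 forms, and C8-O1 breaks. O1-C9 rises to a double bond, and C9-N7 drops to a single bond. That makes one bond formed, one broken and two changing order, all within the chain. The ethyl group, the two methyl groups and the ring hydrogens appear unchanged on both sides. Read across the chain, the ring ends up on N7, and O1 ends up bonded to C9 alone.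

A bond's progress is the share made of its change in Wiberg bond order from end to end of the path; the energies, electronic, in the gas phase, at B3LYP-D3(BJ)/def2-SVP, count from the minimum at the reactant end of the path. 41.0 kcal/mol up to the saddle point, -18.6 kcal/mol from end to end of the path. At the saddle point C8-N7 measures 1.83 Å (bond order 0.51) and C8-O1 measures 1.71 Å (bond order 0.57). There the two forming and breaking bonds have come 46% of their way on the mean; in its class, 126 steps computed alike, the median is 46% and eight of ten lie between 45% and 47%: this step lies at that median. These steps split at their median reaction energy, -18.7 kcal/mol: the more downhill half has its saddle points at a median of 46%, the other half at 46%: within a point of each other: in this class the two halves do not part; this step is of the less downhill half. Three classes, computed alike and ordered by their median reaction energies, each with that median and, behind it, the median of how far the bonds have come at its saddle points: a diimide reduction of an alkene, 231 steps: -71.4 kcal/mol, 21%; this step's class, 126 steps: -18.7 kcal/mol, 46%; a four-electron ring opening of a 1-azetine, 330 steps: -6.0 kcal/mol, 47%. On a next step of this step's class allow for one point to either side of the class's median: eight of ten or more of its steps lie within that.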